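The question is which bonds change between the labelled atoms of `C[C:7]1(C)[C:1](=O)[O:5][C@@H:6]1c1ccc(C(F)(F)F)cc1>>C[C:7](C)=[C:1]=O.FC(F)(F)c1ccc([CH:6]=[O:5])cc1`, and what sits at each reacting atom.

Two bonds have to be broken, C7-C6 and O5-C1, and no bond between atoms not already joined has to be made.

The step drawn here, read from left to right, is a [2+2] cycloreversion of a beta-lactone to a ketene and a carbonyl compound.

The reactant `C[C:7]1(C)[C:1](=O)[O:5][C@@H:6]1c1ccc(C(F)(F)F)cc1` holds a four-membered ring of C1, O5, C6 and C7. C1 is the carbonyl carbon of the lactone, and it carries the oxygen outside the ring. O5 is the ring oxygen, joined to C1 and C6. C7 carries two methyl groups. C6 carries one hydrogen and a phenyl ring with a trifluoromethyl group para to C6, and it is the one stereocentre drawn in the reactant. The two bonds that break stand opposite each other in the ring.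

C7-C1 rises to a double bond in the ketene `C[C:7](C)=[C:1]=O`. There C1 has two neighbours, C7 and its oxygen, with a double bond to each, and C7 has three, C1 and the two methyl carbons. C6-O5 rises to a double bond in the aldehyde `[O:5]=[CH:6]c1ccc(C(F)(F)F)cc1`. There O5 has C6 as its one neighbour, and C6 has three, O5, the hydrogen and the aryl ring, and is a stereocentre no longer.

The level is B3LYP-D3(BJ)/def2-SVP throughout, and the kind of energy is electronic; the geometries are those optimised in the gas phase, and a solvent model enters by single-point energies on them; barriers are heights above the reactant at its lowest located minimum.

This step's barrier is 53.4 kcal/mol in a conductor-like polarizable continuum model of acetonitrile and 53.8 kcal/mol in the SMD (solvation model based on density) continuum model of acetonitrile, a shift of +0.4 kcal/mol with the change of model.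

In the class as counted, 167 steps, the barrier shifts by a median of +0.5 kcal/mol, in eight of ten steps by +0.3 kcal/mol to +0.8 kcal/mol; this step is one of the counted; it lies within that span.

If a further step of this class is in question, to get the barrier in the SMD model of acetonitrile, add 0.5 kcal/mol to the one in the conductor-like model of acetonitrile, plus or minus 0.3 kcal/mol (so far does the span reach from its median); what the margin covers is the shift's spread among the counted steps, not a model's error; at 0.3 kcal/mol the margin is over half of the median's 0.5 kcal/mol: the rule says which way the barrier shifts rather than how far.

With this step's own numbers the rule reads 53.4 kcal/mol plus 0.5 kcal/mol, or 53.9 kcal/mol; computed in the SMD model of acetonitrile, the barrier is 53.8 kcal/mol; the gap, 0.1 kcal/mol, lies inside the margin; the barrier in the conductor-like model of acetonitrile, left as it is, lies 0.4 kcal/mol from the value computed in the SMD model of acetonitrile. On the same geometries the more reliable ωB97M-V/def2-TZVP puts this step's gas-phase barrier 8.2 kcal/mol higher than B3LYP-D3(BJ)/def2-SVP does.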